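In `O=[c:8]1[o:5][n:4][c:1](-[c:3]2ccc(-c3ccccc3Cl)nc2)[o:6]1>>O=[C:8]=[O:5].Clc1ccccc1-c1cc[c:3]([N:4]=[C:1]=[O:6])cn1`, one bond has to be made, C3-N4, and three have to be broken: C3-C1, N4-O5 and C8-O6. The step drawn here, read from left to right, is a loss of carbon dioxide from a dioxazolone to an isocyanate (the Lossen type). The reactant is a five-membered heterocycle whose ring runs C8, O5, N4, C1, O6 and back to C8. Within that ring, C8 is a carbonyl carbon: it carries an exocyclic oxygen by a double bond and stands between the two ring oxygens O5 and O6. N4 is bonded to O5 and joined by a double bond to C1, and C1 is bonded to O6. The one substituent on this ring stands on C1: a pyridine ring attached through its carbon C3. The pyridine nitrogen is meta to C3. The carbon para to C3 stands next to that nitrogen and carries a phenyl ring with a chlorine ortho to the bond between the two rings. The chlorophenyl group and the pyridine nitrogen take no part in the bonds that change. C3-C1 breaks and C3-N4 forms: the pyridine carbon C3 is bonded to C1 in the reactant and to N4 in the isocyanate. N4-O5 breaks and C8-O6 breaks, which opens the five-membered ring at two places and parts O5 and C8 from N4, C1 and O6. C1-O6 rises to a double bond, and O5-C8 rises to a double bond. The products are carbon dioxide, `O=[C:8]=[O:5]`, in which C8 now bears two double bonds to oxygen, and the isocyanate `[O:6]=[C:1]=[N:4][c:3]1ccc(-c2ccccc2Cl)nc1`, with its new chain of N4, C1 and O6 joined by double bonds. Geometries from B3LYP-D3(BJ)/def2-SVP; on them electronic energies in the gas phase, barriers from the reactant at its lowest located minimum. 42.2 kcal/mol at B3LYP-D3(BJ)/def2-SVP, 37.8 kcal/mol at B3LYP-D3(BJ)/def2-TZVP: this step's barrier moves by -4.4 kcal/mol between the two. Over 132 steps of the class, computed alike, that change has a median of -3.9 kcal/mol; its middle eight tenths run from -4.5 kcal/mol to -3.1 kcal/mol: this step lies inside that span. Add the class's median to a barrier at B3LYP-D3(BJ)/def2-SVP: in eight of ten or more of these steps the sum lay within 0.8 kcal/mol of the barrier at B3LYP-D3(BJ)/def2-TZVP; on a next step of the class allow for as much. Tried on this step: 38.3 kcal/mol expected, 37.8 kcal/mol found at B3LYP-D3(BJ)/def2-TZVP: off by 0.5 kcal/mol, inside the allowance. B3LYP-D3(BJ)/def2-TZVP puts this step's barrier too low: on the same geometries ωB97M-V/def2-TZVP gives 45.0 kcal/mol.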